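The structure on the left is a bridged lactone with a pyridine ring on a carbon next to one of its reacting atoms: `O=[C:6]1[C@@H:3]2C[C@@H](c3ccncc3)[C@@H:1]([CH:8]=[CH:4]2)[O:5]1>>O=[C:6]=[O:5].c1cc([C@@H]2C[CH:3]=[CH:4][CH:8]=[CH:1]2)ccn1`. The step drawn here, read from left to right, is a retro-Diels-Alder loss of carbon dioxide from the bicyclic adduct of a 2-pyrone and an alkene. C1 and C3 are bridgehead carbons, each bearing one hydrogen, and three bridges of two atoms link them. One bridge is the lactone unit: C1 is bonded to the ring oxygen O5, O5 to the carbonyl carbon C6, and C6 to C3. C6 also carries a doubly bonded oxygen and no hydrogen. Another bridge is an alkene unit, with C8 on C1, C4 on C3, and a double bond drawn between C4 and C8. The remaining bridge holds a methylene group on C3 and, on C1, a carbon bearing one hydrogen and the pyridine ring, which is attached through its carbon opposite the nitrogen. Any two bridges form a six-membered ring with C1 and C3. Two bonds break, C3-C6 and C1-O5. The lactone bridge departs as carbon dioxide, in which O5-C6 rises to a double bond and C6 bears two doubly bonded oxygens. In the new carbocycle, C3-C4 and C8-C1 each rise to a double bond and C4-C8 drops to a single bond, which gives a cyclohexadiene with C3, C4, C8 and C1 as its four alkene carbons. The methylene group now sits on alkene carbon C3, and the pyridine-bearing carbon on alkene carbon C1. Both barriers count from the reactant at its lowest located minimum, at B3LYP-D3(BJ)/def2-SVP, with geometries and harmonic frequencies of that level, as an ideal gas at 298.15 K and 1 atm; in this class one molecule passes through the saddle point. A free energy of activation holds more than the electronic barrier: the changes in zero-point energy and thermal enthalpy, and the entropy change times minus the temperature. This step's barrier: 31.9 kcal/mol in electronic energy, 28.6 kcal/mol in free energy; the correction is -3.3 kcal/mol. A lone molecule gives up neither its translation nor much of its rotation on the way up, so the entropy term stays small: -1.1 kcal/mol. -3.0 kcal/mol is the median correction over 244 of the class's steps, and -3.5 kcal/mol to -2.6 kcal/mol holds four in five of them; the step told here lies inside that range. A margin of 0.5 kcal/mol around the electronic barrier less 3.0 kcal/mol took in at least four in five of these steps: keep it for a further step. 31.9 kcal/mol less 3.0 kcal/mol leaves 28.9 kcal/mol; computed: 28.6 kcal/mol; the gap, 0.3 kcal/mol, lies inside the margin.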